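To the forecaster, the ylide with its two carbon ends would be the thing to watch. I write the step down as drawn: `C/[N+:3]([CH2-:9])=[CH:2]/C.C[C:5]#[C:1]c1ccco1>>C[N:3]1[CH2:9][C:5](C)=[C:1](c2ccco2)[C@H:2]1C`.

The step drawn here, read from left to right, is a 1,3-dipolar cycloaddition of an azomethine ylide to an alkyne.

Partner A is `[CH2-:9]/[N+:3](C)=[CH:2]\C`, which bears C2, N3 and C9, and partner B is `C[C:5]#[C:1]c1ccco1`, which bears C1 and C5.

I read the structures before anything else. C2 carries a methyl group. N3 carries a methyl group and a formal positive charge. C9 is a methylene end with a formal negative charge. On the other side, C5 carries a methyl group and C1 carries the furyl group. C1-C5 is drawn triple on the left and double on the right. Two bonds must form, C2-C1 and C9-C5. C2-N3 drops to a single bond. The new ring of the product holds five atoms: N3, C9, C5, C1 and C2. That much I can commit to from the drawing alone.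

Now I follow the forecast. The forecaster expected a high-lying frontier orbital on the ylide. It reasoned that the ylide would be a strong nucleophile. It also judged that the alkyne would lack any electron-poor character, so the two should still face a climb.

Next come the two forming bonds. The forecaster reasoned that C9 would be the freer end of the dipole and the more nucleophilic one. It expected attack at C5 to leave negative character on C1, where the furyl group could spread it. It judged that C2 and C1 would make the tighter contact, with a group on each. So C9-C5 should stand clearly shorter than C2-C1 at the transition state.

One question would remain, the position of the saddle point. The forecaster assumed that the step would release a great deal of energy. It concluded that the transition state should come early, with both forming bonds still long.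

I leave the forecast there and turn to the calculation. I fix the convention: unless something else is named, an energy here is an electronic energy at ωB97M-V/def2-TZVP on geometries from B3LYP-D3(BJ)/def2-SVP in the gas phase and a barrier is counted from the complex of the two partners.

How high is the climb? The calculation gives a barrier of 7.6 kcal/mol in electronic energy above the complex of the two partners at ωB97M-V/def2-TZVP//B3LYP-D3(BJ)/def2-SVP in the gas phase.

The blind forecast of 16.0 kcal/mol for the barrier in electronic energy above the complex of the two partners at ωB97M-V/def2-TZVP//B3LYP-D3(BJ)/def2-SVP in the gas phase came out 8.4 kcal/mol too high.

I look at the far end of the path next. The step closes with a reaction energy that comes to -79.3 kcal/mol in electronic energy between the minima at the two ends of the path at ωB97M-V/def2-TZVP//B3LYP-D3(BJ)/def2-SVP in the gas phase.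

Now I go to the saddle point itself. It has a single imaginary frequency of 278i cm-1. The path has a single stage. At the transition state, the reacting atoms form a ring of five.

How long is each forming bond there? The optimised structure has C2-C1 at 2.58 Å at the transition state.

The forecast of 2.45 Å for C2-C1 came out 0.13 Å too short, which counts as a hit.

The partner bond comes in with C9-C5 at 2.39 Å.

The forecast of 2.20 Å for C9-C5 came out 0.19 Å too short.

I set both against the finished ring, which has C2-C1 at 1.52 Å at the product end of the path and C9-C5 at 1.50 Å.

What moves in the imaginary mode? Of the stretching of the two forming bonds in the imaginary mode, C2-C1 makes up 32%.

Lengths alone leave me one step short, so I need a scale for how far each bond has come. For that, the charges are IAO charges and the bond orders are of Wiberg's kind, in the IAO basis, at B3LYP-D3(BJ)/def2-SVP. The saddle point has C2-C1 with a bond order of 0.17 at the transition state and C9-C5 with a bond order of 0.25. The bonds of the old framework stand at C2-N3 with a bond order of 1.37, C1-C5 with a bond order of 2.45 and C9-N3 with a bond order of 1.29.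

I put the forming bonds on the scale. C2-C1 has made 17% of its change in bond order, and C9-C5 has made 24% of its change in bond order. On average the two forming bonds stand at 20% of their change in bond order. The same structure has a synchronicity of 0.82 at the transition state.

The blind forecast that the transition state would be early holds: the saddle point is early.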